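Which bonds have to be made and which broken, by their atom labels, in `C[C:3]#[N+:2][S-:7].C[C:5](C)=[CH:9]c1ncco1>>C[C:3]1=[N:2][S:7][C:5](C)(C)[C@@H:9]1c1ncco1`?

The step drawn here, read from left to right, is a 1,3-dipolar cycloaddition of a nitrile sulfide to an alkene.

Two bonds have to be made, C3-C9 and S7-C5, and no bond between two atoms is broken outright. Two other bonds lose order as drawn: C3-N2 goes from a triple to a double bond, and C9-C5 drops to a single bond.

Take the left side. In the nitrile sulfide `C[C:3]#[N+:2][S-:7]`, the reacting atoms form the chain C3, N2, S7. C3 carries a methyl group, N2 bears a formal positive charge, and S7, at the end of the chain, bears a formal negative charge. The alkene `C[C:5](C)=[CH:9]c1ncco1` has its double bond between C5 and C9. C5 carries two methyl groups. C9 carries one hydrogen and an oxazole ring, attached through the ring carbon that lies between the ring nitrogen and the ring oxygen.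

On the right stands one molecule, `C[C:3]1=[N:2][S:7][C:5](C)(C)[C@@H:9]1c1ncco1`, with no formal charges. Its new five-membered ring runs through C3, N2, S7, C5 and C9, and the drawing gives C9 a defined configuration.

The energies are electronic, in the gas phase; one set of geometries, optimised at B3LYP-D3(BJ)/def2-SVP, serves both levels; by reaction energy is meant the difference between the separate, relaxed molecules of the two sides.

This step's reaction energy is -37.5 kcal/mol at B3LYP-D3(BJ)/def2-SVP and -46.3 kcal/mol at ωB97M-V/def2-TZVP: a shift of -8.8 kcal/mol.

Within the class, over 792 counted steps, the shift has its median at -7.6 kcal/mol; -9.4 kcal/mol to -6.3 kcal/mol holds eight of ten; this step, one of those counted, lies inside that span.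

For a further step in this class, take 7.6 kcal/mol off its reaction energy at B3LYP-D3(BJ)/def2-SVP to estimate the one at ωB97M-V/def2-TZVP, allowing 1.8 kcal/mol, as far as that span reaches from the median; the margin is on the shift between the two levels alone, not on how accurate either level is.

On this step: -37.5 kcal/mol less 7.6 kcal/mol gives -45.1 kcal/mol, where ωB97M-V/def2-TZVP gives -46.3 kcal/mol; the difference, 1.2 kcal/mol, is inside the margin.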